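`c1ccc(C/[C:5](=[O+:9]/[O-:6])[CH2:8]c2ccccn2)nc1>>c1ccc(C/[C:5]([O:9][OH:6])=[CH:8]\c2ccccn2)nc1`

`CCOC(=O)C/[C:5]([CH2:8]C(=O)OCC)=[O+:9]/[O-:6]>>CCOC(=O)C/[C:5](=[CH:8]\C(=O)OCC)[O:9][OH:6]`

As drawn, from left to right, either reaction is a 1,4-shift of a hydrogen from the syn alkyl group of a carbonyl oxide to its end oxygen.

In both the 2-pyridyl member and the ethoxycarbonyl member, the reactant is a carbonyl oxide: the central carbon C5 is double-bonded to O9, which has a formal positive charge and carries the end oxygen O6, with a formal negative charge. C5 also bears two methylene groups, and C8 is the carbon of the one that supplies H8. The other methylene group stays outside the bond changes as drawn. In both reactions the H8-C8 bond breaks and the H8-O6 bond forms, C8-C5 rises to a double bond, and C5-O9 drops to a single bond. The oxygen-oxygen bond remains, and the formal charges are absent from the product. The one group that is changed is bound directly to C8, an atom that loses a bond to hydrogen. In the 2-pyridyl member it is a pyridine ring, attached through the ring carbon next to the nitrogen. In the ethoxycarbonyl member it is an ester group, attached through its carbonyl carbon, with an ethyl group on its single-bonded oxygen. Each molecule carries a second copy of this group on the other methylene carbon. The products are vinyl hydroperoxides: a peroxide chain runs from C5 through O9 and O6 to H8, C8 keeps one hydrogen and its group, and C5 keeps the other methylene group.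

The two barriers have the same kind of zero: the reactant at its lowest located minimum; the kind of energy and the medium stay the same throughout: electronic energy, in the gas phase; which barrier is the lower is said only for gaps over 1.0 kcal/mol; the energies at both levels rest on the geometries optimised at B3LYP-D3(BJ)/def2-SVP.

At B3LYP-D3(BJ)/def2-SVP one finds a barrier of 15.4 kcal/mol for the 2-pyridyl member and of 11.8 kcal/mol for the ethoxycarbonyl member, a gap of 3.6 kcal/mol with the ethoxycarbonyl member as the lower.

The barriers at ωB97M-V/def2-TZVP are 15.9 kcal/mol for the 2-pyridyl member and 12.0 kcal/mol for the ethoxycarbonyl member; the gap is 3.9 kcal/mol, and the lower barrier is the ethoxycarbonyl member's.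

The barriers move by +0.5 kcal/mol for the 2-pyridyl member and by +0.2 kcal/mol for the ethoxycarbonyl member between B3LYP-D3(BJ)/def2-SVP and ωB97M-V/def2-TZVP; taken as the ethoxycarbonyl member's barrier less the 2-pyridyl member's, the gap is -3.6 kcal/mol at B3LYP-D3(BJ)/def2-SVP and -3.9 kcal/mol at ωB97M-V/def2-TZVP, a move of 0.3 kcal/mol.

Over 82 counted pairs, made of 38 reactions of this class, the sizes of the moves have these medians: 0.4 kcal/mol for a barrier, 0.7 kcal/mol for a gap; for eight of ten gaps the move is 1.2 kcal/mol or less; 54 of the pairs have a gap that is called at B3LYP-D3(BJ)/def2-SVP: at ωB97M-V/def2-TZVP the order is kept in 50 of these, turned round in none and too close to call in 4; this pair is one of those counted.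

Turning to a further pair of the class, the gap at B3LYP-D3(BJ)/def2-SVP stands for the gap at ωB97M-V/def2-TZVP, give or take 1.2 kcal/mol in eight cases of ten; a barrier's own median move, 0.4 kcal/mol, does not exceed a gap's 0.7 kcal/mol; none of these numbers says how accurate either level is.

For this pair the gap's move is 0.3 kcal/mol: within the 1.2 kcal/mol that covers eight cases of ten; the order of the two holds, with the ethoxycarbonyl member the lower at B3LYP-D3(BJ)/def2-SVP as at ωB97M-V/def2-TZVP.

How often such an estimate holds was counted on some computed cases of the class; for further cases it may hold less often.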